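The forecaster's first thought on seeing `C[N:8]=[N+:1]=[N-:3].O=[N+]([O-])c1cccc([C:6]#[CH:4])c1>>C[n:8]1[n:1][n:3][c:6](-c2cccc([N+](=O)[O-])c2)[cH:4]1` was that both molecules would have to give up pi bonding. I read the drawing myself before going on. N8 carries the methyl group. N1 stands in the middle of the azide, bonded to N8 and N3. N1 bears the formal plus charge and N3 the formal minus charge. C4 is the terminal alkyne carbon and carries a hydrogen. C6 is the other alkyne carbon and carries the aromatic ring. That ring has a nitro group in the meta position.

As drawn, from left to right, this step is a 1,3-dipolar cycloaddition of an azide to an alkyne.

Partner A is `C[N:8]=[N+:1]=[N-:3]`, which bears N1, N3 and N8, and partner B is `[CH:4]#[C:6]c1cccc([N+](=O)[O-])c1`, which bears C4 and C6.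

Two bonds form, N8-C4 and N3-C6. I commit to that pair and look at what they build. The drawn product has a ring of five atoms: N8, N1, N3, C6 and C4. The methyl group stays on N8, the aromatic ring stays on C6, and the hydrogen stays on C4. C4 therefore lies between the two substituted ring atoms. That settles the connectivity, and I can return to the forecaster's line of thought.

The forecaster reasoned that the loss of pi bonding would be the heart of the climb. It reasoned that the nitro group would lower the acceptor orbital of the alkyne. The forecaster thought the meta position would still pass on an inductive pull. That pull should bring the barrier down. The forecaster judged that the methyl group on N8 would change things only mildly. It concluded that the barrier would sit at one definite height above the complex of the two partners.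

Then the forecaster turned to the two new bonds. It expected N8-C4 to be somewhat shorter than N3-C6 at the transition state. The forecaster reasoned that the terminal carbon C4 would be the open end of the alkyne. It thought the aromatic ring on C6 would stand in the way of N3. The forecaster argued that conjugation would hold the pi character at C6.

Last came the look of the whole saddle point. The forecaster pictured a transition state neither early nor late. It reasoned that both partners would lose bonding to a comparable degree.

Now the calculation, and I start with the geometry of the saddle point. The optimised structure has N8-C4 measuring 2.13 Å at the transition state. The forecast of 2.18 Å for N8-C4 came out 0.05 Å too long, which counts as a hit. Across the ring, the calculation places N3-C6 measuring 2.27 Å. The forecast of 2.30 Å for N3-C6 came out 0.03 Å too long, which counts as a hit. For comparison, the new ring has N8-C4 measuring 1.36 Å at the product end of the path and N3-C6 measuring 1.37 Å.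

How far have the two new bonds come? Bond orders are Wiberg bond orders in the IAO basis and charges are IAO charges, at B3LYP-D3(BJ)/def2-SVP. The saddle point carries N8-C4 with a bond order of 0.30 at the transition state and N3-C6 with a bond order of 0.26. Beside them it keeps N8-N1 with a bond order of 1.46, N1-N3 with a bond order of 2.15 and C4-C6 with a bond order of 2.50. I put these on the scale of the whole step. N8-C4 stands at 23% of its change in bond order, and N3-C6 stands at 20% of its change in bond order. On average the two forming bonds stand at 21% of their change in bond order. The blind forecast that the transition state would be central does not hold: the transition state is early.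

Charge is the next thing I check. Partner A has given up 0.05 e of charge at the transition state, and partner B has taken up 0.05 e of charge at the transition state.

Now I need energies. Here the level is ωB97M-V/def2-TZVP//B3LYP-D3(BJ)/def2-SVP in the gas phase, energies are told in electronic energy and a barrier is measured from the complex of the two partners, save where something else is named. I take the frontier orbitals of the two partners and find the HOMO of partner A at -7.0 eV at B3LYP-D3(BJ)/def2-SVP and the LUMO of partner B at -2.7 eV at B3LYP-D3(BJ)/def2-SVP. For the opposite pairing I find the HOMO of partner B at -7.2 eV at B3LYP-D3(BJ)/def2-SVP and the LUMO of partner A at -0.8 eV at B3LYP-D3(BJ)/def2-SVP. The gap from the HOMO of partner A to the LUMO of partner B at B3LYP-D3(BJ)/def2-SVP, 4.3 eV, is smaller than the gap from the HOMO of partner B to the LUMO of partner A at B3LYP-D3(BJ)/def2-SVP, 6.4 eV.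

I move on to the shape of the path. The path runs in one stage. The step comes with a -73.3 kcal/mol reaction energy in electronic energy between the minima at the two ends of the path at ωB97M-V/def2-TZVP//B3LYP-D3(BJ)/def2-SVP in the gas phase.

The climb itself is the final item on my list. On the geometries optimised at B3LYP-D3(BJ)/def2-SVP, the saddle point's and those of the minima on both sides, the barrier in electronic energy above the complex of the two partners in the gas phase comes to 18.8 kcal/mol at B3LYP-D3(BJ)/def2-SVP, 19.8 kcal/mol at B3LYP/6-31G(d), 24.6 kcal/mol at M06-2X/def2-TZVP, 22.0 kcal/mol at ωB97X-D/def2-SVP and 22.6 kcal/mol at ωB97M-V/def2-TZVP. The blind forecast of 25.0 kcal/mol for the barrier in electronic energy above the complex of the two partners at ωB97M-V/def2-TZVP//B3LYP-D3(BJ)/def2-SVP in the gas phase came out 2.4 kcal/mol too high.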